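How high is the barrier that this ring must climb on its way out of its starting shape? The molecule is drawn here: `[CH2:7]1[CH2:6][NH:1][C@@H:9]([CH:2](C)C)[CH2:5][C@@H:8]1[C:3](=O)Nc1sc(cn1)SCc1oc(cn1)C(C)(C)C`. The motion is a piperidine ring leaving its chair. The ring runs C9-C5-C8-C7-C6-N1 and closes through a bond from N1 back to C9. C9 carries the isopropyl group through C2, and C8 carries the amide through C3, whose nitrogen leads on to a thiazole ring, a thioether bridge and an oxazole ring bearing a tert-butyl group. OrbMol v2 (a neural network potential) provided both geometries and energies. C2 on C9 is equatorial, C3 on C8 is axial and H1 on N1 is equatorial in the starting chair. The path starts from this chair, which need not be the lower one.

The forecast, made from the drawing alone, began with the groups on C8 and C9: they lay trans across the ring, and the forecaster saw that no chair could place both equatorial. The gauche contacts of the axial amide were taken as a strain that the motion could release. An unsubstituted ring of this size served as the reference, and the ring nitrogen, with its small hydrogen, was thought to soften the torsions a little. A twist-boat, the forecaster reasoned, could put C2 and C3 both in pseudo-equatorial positions, which would remove the axial penalty and bring the end form below the parent gap. The forecaster mistakenly thought that in such a form the amide hydrogen could also lean toward the lone pair on N1, a weak internal contact that would count fully in the gas phase; a pseudo-equatorial amide on C8 points away from the ring and cannot reach N1. The barrier was judged to gain less, as eclipsing still had to be paid in the transition region and the isopropyl group on C9 had to swing through crowded torsions. The forecaster therefore settled on a barrier a little under the parent value and an end form under the parent gap.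

The ring sets out as a chair and ends as a boat-like form. The total pucker of the ring goes from 0.58 Å in the chair to 0.57 Å at the saddle and to 0.71 Å in the boat-like form. The angle sum at N1 moves from about 330° through 342° in the transition state to about 335°. The scale is gas-phase electronic energy, from the first minimum. The path takes a climb of 10.1 kcal/mol to the saddle point. The path was followed from a single initial conformer. The guess of 9.5 kcal/mol for the barrier came out 0.6 kcal/mol too low. The second minimum sits 5.1 kcal/mol above the first, and the boat-like form holds behind a return barrier of 5.0 kcal/mol. The guess for end minus start, 3.5 kcal/mol, ended up 1.6 kcal/mol too low. The potential was built to copy ωB97M-V in def2-TZVPD. All of these numbers describe the stretch from the starting chair to the boat-like form on that single surface. The opposite chair lies beyond this step and was not calculated.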